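What sits on or next to the reacting atoms of this molecule? Start from the drawing: `[H]/N=[CH:6]/[O:1]/[CH:8]=[CH:4]\C>>[H]/N=[CH:6]/[CH:4](C)[CH:8]=[O:1]`. In this step a carbon-carbon bond forms, a carbon-oxygen bond breaks, a carbon-oxygen single bond becomes a double bond and a carbon-carbon double bond becomes a single bond; the steps of its class, steps that start from one molecule, taken from a public data set and computed anew, all share this pattern of bonds between the same elements. For the class it counts which bonds change and which of them share an atom, nothing else in the molecule; no member has more than 10 non-hydrogen atoms.

What do you have in front of you? The reactant is a single open chain, and you can walk along it from one end to the other. O1 links two carbons, C6 and C8. C6 carries one hydrogen and a double bond to a nitrogen, and that nitrogen bears a hydrogen of its own. C8 carries one hydrogen and a double bond to C4. C4 carries one hydrogen and a methyl group, and that methyl group is the only branch of carbon beyond the reacting atoms.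

Which bonds change, and between which atoms? C6-O1 breaks, and in the same step C6-C4 forms. C8-O1 rises to a double bond, and C8-C4 drops to a single bond. At the saddle point, C6, O1, C8 and C4 form a ring of four atoms.

What is new in the product? C6 now bears C4 where it bore O1. C4 now bears two carbons, the methyl group and one hydrogen, and C8 with O1 makes an aldehyde group.

In this class one molecule passes through the saddle point; level, geometries and harmonic frequencies: B3LYP-D3(BJ)/def2-SVP, gas phase; both barriers count from the minimum at the reactant end of the path. The energy that vibrations keep at absolute zero, the zero-point energy, differs between starting point and saddle point: that difference is added to the electronic barrier. A correction of -2.9 kcal/mol leads from this step's barrier of 71.4 kcal/mol in electronic energy to 68.5 kcal/mol with zero-point energy. Four in five of 79 counted steps of the class show a correction from -3.1 kcal/mol to -1.4 kcal/mol, median -2.3 kcal/mol; this step's correction lies inside that range. A margin of 0.9 kcal/mol around the electronic barrier less 2.3 kcal/mol took in at least four in five of these steps: keep it for a further step. The rule's answer for this step is 69.1 kcal/mol, the calculated barrier 68.5 kcal/mol; they part by 0.6 kcal/mol: inside the margin.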